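How high is the barrier for this step, when one saddle point can be quoted as so many different numbers?

Start with what the drawing shows: `N#C[C:6]1=[C:5](C2CCC2)[C@@H:2]2O[C@H:8]1[CH:3]=[CH:9]2>>N#C[C:6]#[C:5]C1CCC1.o1[cH:2][cH:9][cH:3][cH:8]1`. The cyano group sits on C6 and the cyclobutyl group on C5, and those two carbons share a double bond. Next to them stand C2 and C8, each carrying one hydrogen, and the oxygen bridges these two. C3 and C9 share the other double bond of the frame. Two bonds break, C2-C5 and C8-C6, and the right side of the drawing holds a furan and an alkyne that keeps both the cyano group and the cyclobutyl group. The step drawn here, read from left to right, is a retro-Diels-Alder loss of an alkyne from a 7-oxanorbornadiene to a furan.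

From the structures one would expect the cyano group to stabilise the forming alkyne and lower the barrier. The forecaster reasoned that forming the furan ring should be the main force keeping the barrier down. The forecaster reasoned that the step would trade two sigma bonds for one further pi bond and a furan ring. It expected the step to be uphill in electronic energy.

Here the level is ωB97M-V/def2-TZVP//B3LYP-D3(BJ)/def2-SVP in the gas phase, energies are told in electronic energy and a barrier is measured from the reactant at its lowest located minimum, save where something else is named. The calculation gives a 39.1 kcal/mol barrier above the reactant at its lowest located minimum, in electronic energy at ωB97M-V/def2-TZVP//B3LYP-D3(BJ)/def2-SVP in the gas phase. The blind forecast of 30.0 kcal/mol for the barrier in electronic energy above the reactant at its lowest located minimum at ωB97M-V/def2-TZVP//B3LYP-D3(BJ)/def2-SVP in the gas phase came out 9.1 kcal/mol too low.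

With the zero-point term in, the climb comes out as a 36.8 kcal/mol barrier above the reactant at its lowest located minimum, in electronic energy with zero-point energy at ωB97M-V/def2-TZVP//B3LYP-D3(BJ)/def2-SVP in the gas phase. The enthalpy of activation is the heat content of the saddle point minus that of the reactant, with zero-point and thermal energy included on both sides. Enthalpy itself gives a 37.4 kcal/mol barrier above the reactant at its lowest located minimum, in enthalpy at ωB97M-V/def2-TZVP//B3LYP-D3(BJ)/def2-SVP in the gas phase. In free energy the climb comes to a 35.8 kcal/mol barrier above the reactant at its lowest located minimum, in free energy (harmonic, 1 atm) at ωB97M-V/def2-TZVP//B3LYP-D3(BJ)/def2-SVP in the gas phase. The treatment of the low modes gives a 36.0 kcal/mol barrier above the reactant at its lowest located minimum, in free energy (low modes after Grimme, 1 atm) at ωB97M-V/def2-TZVP//B3LYP-D3(BJ)/def2-SVP in the gas phase. With the other standard state we have a 35.8 kcal/mol barrier above the reactant at its lowest located minimum, in free energy (harmonic, 1 M) at ωB97M-V/def2-TZVP//B3LYP-D3(BJ)/def2-SVP in the gas phase and a 36.0 kcal/mol barrier above the reactant at its lowest located minimum, in free energy (low modes after Grimme, 1 M) at ωB97M-V/def2-TZVP//B3LYP-D3(BJ)/def2-SVP in the gas phase.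

Now to the level of theory: one set of structures, the saddle point and the minima on both sides as optimised at B3LYP-D3(BJ)/def2-SVP, gives a barrier in electronic energy above the reactant at its lowest located minimum in the gas phase of 31.5 kcal/mol at B3LYP-D3(BJ)/def2-SVP, 32.7 kcal/mol at B3LYP-D3(BJ)/6-31G(d), 36.6 kcal/mol at M06-2X/6-31G(d) and 39.1 kcal/mol at ωB97M-V/def2-TZVP. Set against the geometry's own level, going from B3LYP-D3(BJ)/def2-SVP to B3LYP-D3(BJ)/6-31G(d)//B3LYP-D3(BJ)/def2-SVP, in electronic energy in the gas phase, raises the barrier, counted from the reactant at its lowest located minimum, by 1.2 kcal/mol, and going from B3LYP-D3(BJ)/def2-SVP to M06-2X/6-31G(d)//B3LYP-D3(BJ)/def2-SVP, in electronic energy in the gas phase, raises the barrier, counted from the reactant at its lowest located minimum, by 5.1 kcal/mol.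

A continuum solvent is the last thing to vary. The barrier, counted from the reactant at its lowest located minimum, moves by 0.4 kcal/mol on the way from the gas phase into a conductor-like polarizable continuum model of acetonitrile, at B3LYP-D3(BJ)/def2-SVP, in electronic energy: the two values count as about the same. Next, the barrier, counted from the reactant at its lowest located minimum, moves by 0.0 kcal/mol on the way from the gas phase into the SMD (solvation model based on density) continuum model of acetonitrile, at B3LYP-D3(BJ)/def2-SVP, in electronic energy: the two values count as about the same. For the second solvent, the barrier, counted from the reactant at its lowest located minimum, moves by 0.1 kcal/mol on the way from the gas phase into a conductor-like polarizable continuum model of toluene, at B3LYP-D3(BJ)/def2-SVP, in electronic energy: the two values count as about the same. And the barrier, counted from the reactant at its lowest located minimum, moves by 0.2 kcal/mol on the way from the gas phase into the SMD (solvation model based on density) continuum model of toluene, at B3LYP-D3(BJ)/def2-SVP, in electronic energy: the two values count as about the same.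

The path ends with a reaction energy of 12.0 kcal/mol between the minima at the two ends of the path, in electronic energy at ωB97M-V/def2-TZVP//B3LYP-D3(BJ)/def2-SVP in the gas phase. The path also has a reaction energy of 5.8 kcal/mol between the minima at the two ends of the path, in electronic energy at B3LYP-D3(BJ)/def2-SVP in the gas phase. The step has a reaction energy of 16.3 kcal/mol between the separate, relaxed molecules of the two sides, in electronic energy at ωB97M-V/def2-TZVP//B3LYP-D3(BJ)/def2-SVP in the gas phase. The blind forecast of 6.0 kcal/mol for the reaction energy in electronic energy between the separate, relaxed molecules of the two sides at ωB97M-V/def2-TZVP//B3LYP-D3(BJ)/def2-SVP in the gas phase came out 10.3 kcal/mol too low.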